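In `CC(C)(C)[C:9]#[N+:3][N-:4]C.Cl[C:5]#[CH:7]>>CC(C)(C)[c:9]1[n:3][n:4](C)[cH:7][c:5]1Cl`, a tert-butyl group sits on C9 and a methyl group on N4, while C5 carries chlorine and C7 carries hydrogen. The step drawn here, read from left to right, is a 1,3-dipolar cycloaddition of a nitrile imine to an alkyne. The nitrile imine `C[N-:4][N+:3]#[C:9]C(C)(C)C` presents the chain C9, N3, N4, with a triple bond between C9 and N3, a formal positive charge on N3 and a formal negative charge on N4. The alkyne `[CH:7]#[C:5]Cl` is a terminal one, its triple bond running between C5 and C7. Two bonds form: C9-C5 joins the carbon bearing the tert-butyl group to the carbon bearing chlorine, and N4-C7 joins the methyl-bearing nitrogen to the carbon bearing hydrogen. The product `C[n:4]1[cH:7][c:5](Cl)[c:9](C(C)(C)C)[n:3]1` carries no formal charges and is built on a five-membered ring of C9, N3, N4, C7 and C5. The bonds C9-N3 and C5-C7, each drawn triple in its reactant, are ring bonds there. N3 carries neither hydrogen nor any group. All barriers rest on electronic energies from B3LYP-D3(BJ)/def2-SVP; nothing was optimised in a solvent model: the gas-phase geometries are kept, and the energy in such a model is computed on them as they are; the zero of every barrier is the separated molecules. For this step a barrier of 2.6 kcal/mol in the gas phase stands beside one of 3.4 kcal/mol in a conductor-like polarizable continuum model of toluene; the shift with the change of medium is +0.8 kcal/mol. With 341 steps of this class counted, the barrier shifts by a median of +1.2 kcal/mol, in eight of ten steps by +0.8 kcal/mol to +1.7 kcal/mol; this step belongs to those counted and lies at the lower edge of that span. When a further step of the class is taken up, to get the barrier in the conductor-like model of toluene, add 1.2 kcal/mol to the one in the gas phase; the margin that goes with the estimate is 0.5 kcal/mol, the span's greatest distance from the median; the margin takes up the spread of the shift: how near a continuum model comes to a real solvent is another matter. With this step's own numbers the rule reads 2.6 kcal/mol plus 1.2 kcal/mol, or 3.8 kcal/mol, while the conductor-like model of toluene gives 3.4 kcal/mol, and that leaves 0.4 kcal/mol, inside the margin; with nothing added the gap would be 0.8 kcal/mol.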